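Which ring of atoms carries the bond changes in `O=[CH:8][CH2:2]O.C=[C:1]=[CH:3]C>>C=[C:1]([CH:3](C)[CH:8]=O)[CH2:2]O`? At the saddle point the reacting atoms C1, C2, C8 and C3 form a ring of four atoms. In this step two carbon-carbon bonds form, a carbon-carbon bond breaks and a carbon-carbon double bond becomes a single bond; the steps of its class, steps that start from two molecules, taken from a public data set and computed anew, all share this pattern of bonds between the same elements. For the class it counts which bonds change and which of them share an atom, nothing else in the molecules; no member has more than 10 non-hydrogen atoms.

What are the two molecules? The aldehyde `O=[CH:8][CH2:2]O` is glycolaldehyde. Its carbonyl carbon C8 bears the oxygen and one hydrogen and is bonded to C2, a methylene carbon that bears a hydroxyl group. The allene `C=[C:1]=[CH:3]C` is a chain of four carbons. Its central carbon C1 is doubly bonded to a terminal methylene carbon and doubly bonded to C3, and C3 bears one hydrogen and a methyl group.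

Which bonds change, and between which atoms? C2-C8 breaks, the one bond that joins the two carbons of the aldehyde. C2-C1 forms, a new bond from the hydroxyl-bearing methylene carbon to the central carbon of the allene. C8-C3 forms, a new bond from the carbonyl carbon to the methyl-bearing carbon of the allene. C3-C1 drops to a single bond.

What is new in the product `C=[C:1]([CH2:2]O)[CH:3](C)[CH:8]=O`? C1 now bears a hydroxymethyl group, and C3 now bears a formyl group along with its methyl group and its hydrogen.

Both barriers count from the separated molecules, at B3LYP-D3(BJ)/def2-SVP in the gas phase, with geometries and harmonic frequencies of that level; in this class two molecules meet at the saddle point. To the electronic barrier is added the change in zero-point energy, the energy that a molecule's vibrations keep even at absolute zero. This step's barrier: 66.2 kcal/mol in electronic energy, 66.8 kcal/mol with zero-point energy; the correction is +0.6 kcal/mol. 186 of this class's steps give a median correction of +0.9 kcal/mol; their middle four fifths span +0.1 kcal/mol to +1.5 kcal/mol; the step told here lies inside that range. An estimate for a further step of the class: its electronic barrier and 0.9 kcal/mol on top, give or take 0.8 kcal/mol; at least four counted steps in five bear that out. The rule's answer for this step is 67.1 kcal/mol, the calculated barrier 66.8 kcal/mol; they part by 0.3 kcal/mol: inside the margin.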